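Bonds to make and break in `COC(=O)[c:3]1c(=O)o[cH:6][cH:7][cH:9]1.C/[CH:2]=[CH:8]/C>>COC(=O)[C@@:3]12C(=O)O[C@@H:6]([CH:7]=[CH:9]1)[C@H:8](C)[C@H:2]2C`: two bonds form, C3-C2 and C6-C8, and no pair of atoms bonded on the left stands apart on the right.

As drawn, from left to right, this step is a Diels-Alder reaction of a 2-pyrone with an alkene.

Left side, molecule one: `COC(=O)[c:3]1[cH:9][cH:7][cH:6]oc1=O`, a six-membered lactone ring of five carbons and one oxygen, with a methyl ester group on C3. Molecule two: `C/[CH:2]=[CH:8]/C`, the alkene, with one methyl group and one hydrogen on each of C2 and C8, the two methyl groups drawn trans across the double bond.

Reacting atoms, as drawn: C3 holds the methyl ester group and the lactone carbonyl carbon, and has no hydrogen. C6 holds the ring oxygen and one hydrogen. The new bonds join C3 to C2 and C6 to C8, and C3 becomes a quaternary carbon.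

Right side: one molecule, `COC(=O)[C@:3]12[CH:9]=[CH:7][C@H:6](OC1=O)[C@H:8](C)[C@H:2]2C`, a bicyclic lactone. C3 and C6 are its bridgeheads, and three bridges of two atoms each link them: C9 with C7, the carbonyl carbon with the ring oxygen, and C2 with C8.

Inside the old pyrone ring, C3-C9 and C7-C6 each drop to a single bond, while C9-C7 rises to a double bond. On the alkene side, C2-C8 drops to a single bond. The product as drawn has defined configuration at four stereocentres: C3, C6, C2 and C8.

The class is one in which two molecules become one; the geometries, the harmonic frequencies and the energies all come from one level, B3LYP-D3(BJ)/def2-SVP in the gas phase; each reaction energy is the difference between the separate, relaxed molecules of the two sides: what the product side has, less what the reactant side has; free energies are for ideal gases at 298.15 K, each species at 1 atm. This step's reaction energy is -25.9 kcal/mol in electronic energy and -6.6 kcal/mol in free energy: a correction of +19.3 kcal/mol. The entropy term alone comes to +15.9 kcal/mol: the product is one molecule where two moved and turned freely, and that motion is now vibration; the rest of the correction, +3.4 kcal/mol, is zero-point energy and thermal enthalpy. Over 22,021 computed steps of every class in which two molecules become one (up to 28 non-hydrogen atoms), +18.1 kcal/mol is the median correction, and from +16.1 kcal/mol to +19.7 kcal/mol lie four in five; so a step of no known class is estimated by its electronic reaction energy plus 18.1 kcal/mol, with 2.0 kcal/mol as the margin. The margin is too narrow for some kinds of joining, though, whose correction is only about 15 kcal/mol. For the 317 steps counted in this class alone the correction has a median of +18.8 kcal/mol and spans +18.1 kcal/mol to +19.5 kcal/mol in four cases of five; this step's own correction lies inside that range. The class's rule gives a further step's reaction energy in free energy as its electronic reaction energy plus 18.8 kcal/mol, give or take 0.7 kcal/mol, that range's farthest reach from its median; it is the correction's spread that the margin measures: how accurate the reaction energy is at this level is another matter. Here the rule by the count of molecules yields -7.8 kcal/mol and the calculation -6.6 kcal/mol: a gap of 1.2 kcal/mol, inside that rule's margin of 2.0 kcal/mol. With the class's median instead, -25.9 kcal/mol plus 18.8 kcal/mol makes -7.1 kcal/mol, 0.5 kcal/mol away from the computed -6.6 kcal/mol, inside the class's margin of 0.7 kcal/mol; the nearer estimate is the class's.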